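`C1C[C:8]([CH3:9])=[C:7]([C:6](C2CC2)=[O:1])C1>>C1C[C:8](=[CH2:9])/[C:7](=[C:6](/C2CC2)[OH:1])C1`

`N#Cc1ccc([C:6]([C:7]2=[C:8]([CH3:9])CCC2)=[O:1])cc1>>N#Cc1ccc(/[C:6](=[C:7]2\CCC[C:8]2=[CH2:9])[OH:1])cc1`

As drawn, from left to right, either reaction is a [1,5] sigmatropic shift of hydrogen from a methyl group, cis to the carbonyl group, to the oxygen of an enone or enal, giving a dienol.

The cyclopropyl member and the 4-cyanophenyl member share one framework and one set of reacting atoms. Each reactant is a five-membered carbocycle with a ring double bond between C8 and C7. C8 carries the methyl carbon C9, which holds H9, and C7 carries the carbonyl carbon C6, doubly bonded to O1. In both reactions, H9-O1 forms and H9-C9 breaks. C9-C8 rises to a double bond, C8-C7 drops to a single bond, C7-C6 rises to a double bond, and C6-O1 drops to a single bond. The three remaining ring carbons take no part in these changes as drawn.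

The one group that differs is the substituent on C6. In the cyclopropyl member, C6 bears a three-membered carbocycle, joined through one of its ring carbons. In the 4-cyanophenyl member, C6 bears a benzene ring with a cyano group on the ring carbon opposite the point of attachment. The group thus stands directly on C6, an atom whose bonds to C7 and O1 both change order and which is next to O1, the atom that takes up H9. Each product is a dienol that keeps the five-membered ring, with C9 as a methylene end on C8 and with C6 outside the ring, bearing the hydroxyl group and the varied group.

No lower barrier is named where the two lie within 1.0 kcal/mol; for either member a barrier is the height above the reactant at its lowest located minimum; both kinds of energy are computed on one set of geometries, optimised at B3LYP-D3(BJ)/def2-SVP, with the harmonic frequencies from there; the level and the medium stay the same throughout: B3LYP-D3(BJ)/def2-SVP, in the gas phase; 298.15 K and 1 atm, ideal gas, are the conditions of the free energies.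

In electronic energy one finds a barrier of 29.6 kcal/mol for the cyclopropyl member and of 26.8 kcal/mol for the 4-cyanophenyl member: the two lie 2.8 kcal/mol apart, and the 4-cyanophenyl member has the lower barrier.

The cyclopropyl member comes to a barrier of 28.2 kcal/mol in free energy, the 4-cyanophenyl member to one of 25.2 kcal/mol: the 4-cyanophenyl member has the lower barrier, by 3.0 kcal/mol.

The cyclopropyl member's barrier moves by -1.4 kcal/mol from electronic energy to free energy, the 4-cyanophenyl member's by -1.6 kcal/mol; the gap, the 4-cyanophenyl member's barrier less the cyclopropyl member's, goes from -2.8 kcal/mol to -3.0 kcal/mol: a move of 0.2 kcal/mol.

Taking the counted pairs of the class together, 199 pairs of 138 reactions, a gap moves by 0.2 kcal/mol in the median where a barrier moves by 1.6 kcal/mol (sizes alone), and by 0.4 kcal/mol or less in eight pairs of ten; 77 of the pairs have a gap that is called in electronic energy: in free energy the order is kept in 66 of these, turned round in none and too close to call in 11; this pair is one of those counted.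

For a further pair of this class, the gap in electronic energy carries over to free energy as it is, within 0.4 kcal/mol in eight cases of ten; the barriers themselves move at least twice as far: 1.6 kcal/mol in the median against 0.2 kcal/mol; these numbers leave aside how near the harmonic treatment comes to the truth.

Worked on this pair: a move of 0.2 kcal/mol, within the allowance of 0.4 kcal/mol; the 4-cyanophenyl member has the lower barrier in electronic energy and in free energy alike: the order holds.

How often such an estimate holds was counted on some computed cases of the class; for further cases it may hold less often.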